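`COc1ccc([N+:7]([BH3-:8])=[C:6](C)C)cc1`

A: H8-C6 has to form and B8-H8 has to break in this step: `COc1ccc([N+:7]([BH3-:8])=[C:6](C)C)cc1>>COc1ccc([N:7]([BH2:8])[CH:6](C)C)cc1`.

B: Read the two sides for me, atom by atom.

A: On the left, H8 is bonded to B8, one of three hydrogens there, and B8 carries a formal minus charge. N7 carries the formal plus charge and has three neighbours: B8, C6 and a carbon of the ring. C6 is double-bonded to N7 and holds two methyl groups.

B: And on the right?

A: B8 keeps two hydrogens and its bond to N7, and both formal charges are gone. C6 now has four neighbours, N7, the two methyl carbons and the former H8, so H8-C6 is the new bond. C6-N7 drops to a single bond.

B: Name the part of the molecule that stays out of it.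

A: The ring stands on N7 on both sides, with the methoxy group across the ring from N7, and that part is drawn alike on the left and on the right.

B: What class of step is this?

A: The step drawn here, read from left to right, is a hydride shift from boron to carbon in the Lewis adduct of a borane and an imine. The step starts from the Lewis adduct of the borane and the imine, and the B-N bond stays; this calculation treats that adduct alone, in the gas phase.

B: On what terms do we count energies and bonds?

A: The level is B3LYP-D3(BJ)/def2-SVP in the gas phase and the energies are given in electronic energy, unless something else is named; a barrier is counted from the minimum at the reactant end of the path. The charges are IAO charges and the bond orders are of Wiberg's kind, in the IAO basis.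

B: Then follow H8. Where does the transition state lie?

A: The transition state lies at 18% of the stretch of the path in which the bonds change.

B: What do H8-C6 and B8-H8 look like there?

A: Take H8 with C6 and B8: at 18% of the stretch of the path in which the bonds change the electronic energy at B3LYP-D3(BJ)/def2-SVP in the gas phase is 25.9 kcal/mol above the minimum at the reactant end of the path, with H8-C6 at 1.93 Å (bond order 0.11), B8-H8 at 1.26 Å (0.79).

B: How high is the climb to that point?

A: The calculation finds a barrier of 25.9 kcal/mol in electronic energy above the minimum at the reactant end of the path at B3LYP-D3(BJ)/def2-SVP in the gas phase, with a barrier of 25.6 kcal/mol in electronic energy above the minimum at the reactant end of the path at ωB97M-V/def2-TZVP//B3LYP-D3(BJ)/def2-SVP in the gas phase beside it.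

B: How much of the change in bond order is made at the transition state?

A: The two forming and breaking bonds have made 15% of their change in bond order at the transition state, on average: by that measure (under 40% early, over 60% late) it is early; where it lies on the way, in per cent of the stretch, is another measure. The path runs in one stage.

B: Now go to the other side of the stretch. Where do H8-C6 and B8-H8 stand toward its close?

A: Keep to H8: at 98% of the stretch of the path in which the bonds change the electronic energy at B3LYP-D3(BJ)/def2-SVP in the gas phase is 5.6 kcal/mol above the minimum at the reactant end of the path, with H8-C6 at 1.12 Å (bond order 0.87), B8-H8 at 1.97 Å (0.05). At 98% of that stretch the path is not yet at its end: the energy there lies 30.0 kcal/mol above the minimum at the product end of the path. For the whole step the calculation gives a reaction energy in electronic energy between the minima at the two ends of the path at B3LYP-D3(BJ)/def2-SVP in the gas phase that comes to -24.4 kcal/mol.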